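`CC(=O)/[CH:8]=[N+:3](/C)[O-:9].C[C:5]#[C:7]Br`

Let us start with the bonds, class. Two new bonds are needed: C8-C7 forms and O9-C5 forms. Nothing is broken outright as drawn. C8-N3, drawn double in the starting material, drops to a single bond, and C7-C5, drawn triple, ends as the double bond of the product.

Now look at the two molecules. One is `CC(=O)/[CH:8]=[N+:3](/C)[O-:9]`. Its reacting atoms are C8, N3 and O9 in a row: C8 carries a hydrogen and an acetyl group, N3 carries a methyl group and a formal positive charge, and O9 carries the formal negative charge. The other is `C[C:5]#[C:7]Br`, in which C5 bears a methyl group and C7 bears the bromine. Join C8 to C7 and O9 to C5 and what do you get? You get `CC(=O)[C@H:8]1[N:3](C)[O:9][C:5](C)=[C:7]1Br`, a ring of five atoms as drawn, with the bromine next to the carbon that holds the acetyl group and the methyl group next to the ring oxygen. The whole change is `CC(=O)/[CH:8]=[N+:3](/C)[O-:9].C[C:5]#[C:7]Br>>CC(=O)[C@H:8]1[N:3](C)[O:9][C:5](C)=[C:7]1Br`.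

At the transition state the reacting atoms form a ring of five atoms, and in the calculation the carbonyl of the acetyl group is turned s-trans to the reacting C8-N3 double bond.

What is open? Does the path pass through an intermediate? Where on the path does the transition state lie? How long are the two forming bonds there, and how high is the energy?

Take the shape of the path as the opening point: the path runs in one stage.

Two conventions are needed for what comes next. On the bonds, the bond orders are of Wiberg's kind, in the IAO basis. On the energies, what follows is electronic energy at B3LYP-D3(BJ)/def2-SVP in the gas phase wherever nothing else is named, with each barrier counted from the complex of the two partners.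

Now walk the path from the reactant end. Keep your eyes on two distances, the one between C8 and C7 and the one between O9 and C5, and on the bond order that goes with each. Where do the atoms stand at the very start of the stretch? 1% into the stretch of the path in which the bonds change, the electronic energy at B3LYP-D3(BJ)/def2-SVP in the gas phase stands at 8.2 kcal/mol above the complex of the two partners; C8-C7 is 2.72 Å long (bond order 0.05), O9-C5 is 2.49 Å long (0.06).

Next, go to the top of the profile. Where is it? In the calculation, the transition state comes at 39% of the stretch of the path in which the bonds change. Look at the same two contacts and the same two bond orders there, and set them yourself beside those you have just read. 39% into the stretch of the path in which the bonds change, the electronic energy at B3LYP-D3(BJ)/def2-SVP in the gas phase stands at 16.4 kcal/mol above the complex of the two partners; C8-C7 is 2.24 Å long (bond order 0.30), O9-C5 is 2.13 Å long (0.29).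

How is that position to be described? Judged by how far the bond changes have come, the transition state is early.

You may also ask where each new bond passes the midpoint of its own change. For the carbon-carbon contact, C8-C7 reaches half of its change at 52% of the stretch of the path in which the bonds change. For the oxygen-carbon contact, O9-C5 reaches half of its change at 58% of that stretch.

That leaves the height of the climb. The path's own top corresponds to a 16.4 kcal/mol barrier in electronic energy above the complex of the two partners at B3LYP-D3(BJ)/def2-SVP in the gas phase. On the same geometries, the second method yields an 18.4 kcal/mol barrier in electronic energy above the complex of the two partners at ωB97M-V/def2-TZVP//B3LYP-D3(BJ)/def2-SVP in the gas phase.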